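Read from left to right, `C1CC1[C:8]([CH:7]=[CH2:3])=[CH2:5].FC[CH:2]=[O:9]>>FC[C@H:2]1[CH2:5][C:8](C2CC2)=[CH:7][CH2:3][O:9]1` shows a cyclopropyl ring on C8, an inner carbon of the diene, with the methylene end C5 bonded to that same carbon. The other methylene end, C3, is bonded to C7, which carries one hydrogen. On the aldehyde, C2 bears a fluoromethyl group and is double-bonded to O9. As drawn, from left to right, this step is a hetero-Diels-Alder reaction of a diene with a heterodienophile. C5-C2 forms and C3-O9 forms, and the drawn product holds a ring of six atoms. C8-C7 rises to a double bond, while C5-C8, C7-C3 and C2-O9 each drop to a single bond. The fluoromethyl group ends up on C2, beside the ring oxygen O9, and the cyclopropyl ring stays on C8.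

From the structures the forecaster reasoned that the cyclopropyl group would donate electron density into the diene and raise its occupied frontier orbital. It reasoned that the fluoromethyl group would lower the acceptor orbital of the carbonyl group. The forecaster judged the orbital match to be only moderate for an aldehyde oxygen. The forecaster expected electronic energy to fall across the step, with new sigma bonds replacing pi bonds. The strong carbonyl pi bond should keep that fall short of an all-carbon case.

How high is the saddle point? Unless the sentence names something else, read every energy as electronic energy at ωB97M-V/def2-TZVP on geometries from B3LYP-D3(BJ)/def2-SVP in the gas phase and every barrier as measured from the separated molecules. The path computed for this step runs through the exo saddle point, though the endo one is lower in energy. The calculation gives a barrier of 20.8 kcal/mol in electronic energy above the separated molecules at ωB97M-V/def2-TZVP//B3LYP-D3(BJ)/def2-SVP in the gas phase. The blind forecast of 26.0 kcal/mol for the barrier in electronic energy above the separated molecules at ωB97M-V/def2-TZVP//B3LYP-D3(BJ)/def2-SVP in the gas phase lies 5.2 kcal/mol over the calculated value.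

The same saddle point carries other numbers in other kinds of energy. With zero-point energy included, the count comes to a barrier of 23.2 kcal/mol in electronic energy with zero-point energy above the separated molecules at ωB97M-V/def2-TZVP//B3LYP-D3(BJ)/def2-SVP in the gas phase. Enthalpy gives a barrier of 22.2 kcal/mol in enthalpy above the separated molecules at ωB97M-V/def2-TZVP//B3LYP-D3(BJ)/def2-SVP in the gas phase. Free energy then gives a barrier of 36.6 kcal/mol in free energy (harmonic, 1 atm) above the separated molecules at ωB97M-V/def2-TZVP//B3LYP-D3(BJ)/def2-SVP in the gas phase. The treatment of low modes after Grimme gives each vibration an entropy between that of a harmonic oscillator and that of a free rotor, closer to the rotor the softer the vibration, while zero-point energy and enthalpy stay harmonic. This treatment gives a barrier of 36.9 kcal/mol in free energy (low modes after Grimme, 1 atm) above the separated molecules at ωB97M-V/def2-TZVP//B3LYP-D3(BJ)/def2-SVP in the gas phase. The molar standard state gives a barrier of 34.7 kcal/mol in free energy (harmonic, 1 M) above the separated molecules at ωB97M-V/def2-TZVP//B3LYP-D3(BJ)/def2-SVP in the gas phase. Both choices at once give a barrier of 35.0 kcal/mol in free energy (low modes after Grimme, 1 M) above the separated molecules at ωB97M-V/def2-TZVP//B3LYP-D3(BJ)/def2-SVP in the gas phase.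

The count can also start from the complex that the two partners form. From there the calculation shows a barrier of 22.1 kcal/mol in electronic energy above the complex of the two partners at ωB97M-V/def2-TZVP//B3LYP-D3(BJ)/def2-SVP in the gas phase. The same zero yields a barrier of 27.2 kcal/mol in free energy (harmonic, 1 atm) above the complex of the two partners at ωB97M-V/def2-TZVP//B3LYP-D3(BJ)/def2-SVP in the gas phase. Low modes after Grimme yield a barrier of 25.9 kcal/mol in free energy (low modes after Grimme, 1 atm) above the complex of the two partners at ωB97M-V/def2-TZVP//B3LYP-D3(BJ)/def2-SVP in the gas phase. Counted from the complex of the two partners the barrier in electronic energy at B3LYP-D3(BJ)/def2-SVP in the gas phase is 4.0 kcal/mol higher than counted from the separated molecules. Keep basis-set superposition in mind: with a double-zeta basis, partners that sit close use each other's basis functions, so the complex and the saddle point both come out a few kcal/mol too low relative to the separated molecules.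

Where does the step lead? The two sides show a reaction energy that comes to -31.1 kcal/mol in electronic energy between the separate, relaxed molecules of the two sides at ωB97M-V/def2-TZVP//B3LYP-D3(BJ)/def2-SVP in the gas phase. The path has a reaction energy that comes to -29.7 kcal/mol in electronic energy between the minima at the two ends of the path at ωB97M-V/def2-TZVP//B3LYP-D3(BJ)/def2-SVP in the gas phase. The geometry level has a reaction energy that comes to -28.1 kcal/mol in electronic energy between the minima at the two ends of the path at B3LYP-D3(BJ)/def2-SVP in the gas phase. The blind forecast of -20.0 kcal/mol for the reaction energy in electronic energy between the separate, relaxed molecules of the two sides at ωB97M-V/def2-TZVP//B3LYP-D3(BJ)/def2-SVP in the gas phase lies 11.1 kcal/mol over the calculated value.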